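Notes on this one, with the groups on the reacting atoms read straight off the drawing: `C/[N:3]=[N+:4](\C)[N-:5]C(=O)C(F)(F)F.c1csc([C:1]#[CH:9])c1>>C[N:3]1[N:4](C)[N:5](C(=O)C(F)(F)F)[CH:9]=[C:1]1c1cccs1`. The step drawn here, read from left to right, is a 1,3-dipolar cycloaddition of an azimine to an alkyne.

The azimine, `C/[N:3]=[N+:4](\C)[N-:5]C(=O)C(F)(F)F`, is a chain of three nitrogens: N3, N4 and N5. N3 is one end of the chain; it carries a methyl group and is drawn double-bonded to the central N4. N4 carries the second methyl group and the formal plus charge. N5 is the other end, with the formal minus charge, and it carries a trifluoroacetyl group: the carbonyl carbon sits directly on N5, and the trifluoromethyl group hangs on that carbonyl carbon. So the two ends of the chain differ, with a methyl group on one and an acyl group on the other.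

The alkyne, `[CH:9]#[C:1]c1cccs1`, is a thiophene with an ethynyl group on the ring carbon next to sulfur. Its two alkyne carbons differ as well: C1 is bonded to that ring carbon, and C9 is the terminal carbon and bears a hydrogen.

The labels pair the ends like this: the methyl-bearing N3 meets the thiophene-bearing C1, and the acyl-bearing N5 meets C9, the carbon with the hydrogen. N3-C1 forms and N5-C9 forms, and those are the two new bonds; no bond breaks outright. N3-N4 drops to a single bond, and C1-C9 drops to a double bond. N4-N5 is drawn as a single bond on both sides of the arrow.

What is new in the product, `C[N:3]1[C:1](c2cccs2)=[CH:9][N:5](C(=O)C(F)(F)F)[N:4]1C`, is a ring of three nitrogens and two carbons, with no formal charges drawn. On this ring C1 bears the thiophene, C9 the hydrogen, N3 and N4 one methyl group each, and N5 the trifluoroacetyl group.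

Both barriers count from the separated molecules, at B3LYP-D3(BJ)/def2-SVP, with geometries and harmonic frequencies of that level, as ideal gases at 298.15 K and 1 atm each; in this class two molecules meet at the saddle point. From electronic to Gibbs free energy a barrier adds three changes: zero-point energy, thermal enthalpy, and entropy times minus the temperature. A correction of +13.7 kcal/mol leads from 5.3 kcal/mol in electronic energy to 19.0 kcal/mol in free energy. Two molecules become one unit at the saddle point, so free motion turns into vibration: the entropy term alone comes to +13.4 kcal/mol. In the 338 reactions counted for this class the median correction is +13.7 kcal/mol, four in five from +12.1 kcal/mol to +14.7 kcal/mol; here it lies inside that range. Adding 13.7 kcal/mol to the electronic barrier of each of these reactions gave the one in free energy to within 1.6 kcal/mol in at least four cases in five: the margin to keep. Here: 5.3 kcal/mol plus 13.7 kcal/mol makes 19.0 kcal/mol, against 19.0 kcal/mol computed: 0.0 kcal/mol apart, inside the margin.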